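The forecaster thought first of a single ring closure, expected to join the three nitrogens of one molecule and the two triple-bond carbons of the other in one event. Let us put the structures on the board before we follow that thought. Partner A is `N#CC[N:9]=[N+:5]=[N-:6]`, which bears N5, N6 and N9, and partner B is `[CH:8]#[C:7]c1cccs1`, which bears C7 and C8. In partner A the cyanomethyl group hangs on N9, N5 is the middle nitrogen and N6 is the free end. In partner B the thiophene ring sits on C7 and C8 carries the hydrogen. The product is `N#CC[n:9]1[n:5][n:6][cH:8][c:7]1-c1cccs1`. Reading the drawings, N9-C7 forms and N6-C8 forms, so a five-membered ring closes, and the cyanomethyl group and the thiophene end up on neighbouring ring atoms.

Now the rest of the forecast. The forecaster reasoned that the cyanomethyl group would pull electron density from N9, and mistakenly took this to leave it the weaker nucleophilic end; in an azide the substituted nitrogen is the more nucleophilic end. On that premise, it reasoned that N6 would keep its nucleophilic character and could attack the open carbon C8. The thiophene was thought to stabilise positive or radical character developing at C7 and to stand in the way of N9, so that N9-C7 should be the longer of the two contacts at the saddle point and N6-C8 the clearly shorter one. The forecaster judged that both contacts would still be well away from their final lengths while the nitrogen chain would have only started to bend, and it concluded that the transition state should be central. For the barrier, the forecaster argued that the nitrogen chain would have to bend and the triple bond would have to leave linearity before bonding could pay back. It thought that the thiophene on the inner carbon would add to the cost, and that tightening two molecules into one ring would carry an entropic price.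

We turn to the calculation, geometry before energy. As for the shape of the path, the path runs in one stage. The reacting atoms form a ring of five atoms at the saddle point, and the optimised structure there has a single imaginary frequency of 444i cm-1. What does that mode move? We find that of the stretching of the two forming bonds in the imaginary mode, N6-C8 makes up 64%. On the contact at the thiophene-bearing carbon, the saddle point shows N9-C7 at 2.26 Å at the transition state. The forecast of 2.30 Å for N9-C7 came out 0.04 Å too long, which counts as a hit. At the hydrogen-bearing carbon we read N6-C8 at 2.12 Å. For this second distance, the forecast of 2.15 Å for N6-C8 came out 0.03 Å too long, which counts as a hit. For scale, the finished ring has N9-C7 at 1.37 Å at the product end of the path and N6-C8 at 1.36 Å.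

How far has the bonding come at that point? A word on definitions: the charges are IAO charges and the bond orders are of Wiberg's kind, in the IAO basis, at B3LYP-D3(BJ)/def2-SVP. The new contacts appear as N9-C7 with a bond order of 0.23 at the transition state and N6-C8 with a bond order of 0.33. Inside the old frameworks we have N5-N6 with a bond order of 2.13 and C7-C8 with a bond order of 2.47. Expressed as progress, the two forming bonds have made 22% of their change in bond order on average. Regarding where the saddle point lies along the path, the blind forecast that the transition state would be central does not hold: the saddle point is early.

We can also ask which way the electrons move between the two molecules. In the frontier orbitals, the gap from the HOMO of partner B to the LUMO of partner A at B3LYP-D3(BJ)/def2-SVP, 4.7 eV, is smaller than the gap from the HOMO of partner A to the LUMO of partner B at B3LYP-D3(BJ)/def2-SVP, 6.6 eV. At the saddle point itself, partner B has given up 0.03 e of charge at the transition state.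

What remains is the energy, and we fix the convention once: the level is ωB97M-V/def2-TZVP//B3LYP-D3(BJ)/def2-SVP in the gas phase and the energies are given in free energy (low modes after Grimme, 1 M), unless something else is named; a barrier is counted from the complex of the two partners. The ring closure ends with a reaction energy in free energy (low modes after Grimme, 1 M) between the minima at the two ends of the path at ωB97M-V/def2-TZVP//B3LYP-D3(BJ)/def2-SVP in the gas phase that comes to -60.7 kcal/mol. The climb to the saddle point comes out as a 24.4 kcal/mol barrier in free energy (low modes after Grimme, 1 M) above the complex of the two partners at ωB97M-V/def2-TZVP//B3LYP-D3(BJ)/def2-SVP in the gas phase. The blind forecast of 27.0 kcal/mol for the barrier in free energy (low modes after Grimme, 1 M) above the complex of the two partners at ωB97M-V/def2-TZVP//B3LYP-D3(BJ)/def2-SVP in the gas phase came out 2.6 kcal/mol too high.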